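What happens, bond by bond, when these two molecules join into one ring?

Let us begin with what is drawn, and take it slowly. One molecule is `CC[C:1]#[N+:6][O-:4]`. An ethyl group sits on C1, C1 is triply bonded to N6, N6 carries the positive formal charge, and O4, attached to N6, carries the negative one. The other molecule is `COC(=O)[C:2](Cl)=[CH2:8]`. Here C2 bears a chlorine atom and the methyl ester group, and its double bond runs to C8, a methylene end with two hydrogens on it. The whole step is written `CC[C:1]#[N+:6][O-:4].COC(=O)[C:2](Cl)=[CH2:8]>>CC[C:1]1=[N:6][O:4][C@:2](Cl)(C(=O)OC)[CH2:8]1`.

Now read the right-hand side against the left. C1 is joined to C8 and O4 is joined to C2, so two bonds form, C1-C8 and O4-C2. The ring runs C1, N6, O4, C2, C8, which makes five atoms as drawn. C8-C2 drops to a single bond. C1-N6 is drawn triple on the left and double on the right. Notice which atom goes where: C1, with its ethyl group, ties to the methylene end, while O4 ties to the carbon that carries the chlorine atom and the ester group. Those two groups stay on C2, and the ethyl group stays on C1.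

The step drawn here, read from left to right, is a 1,3-dipolar cycloaddition of a nitrile oxide to an alkene.

That leaves several things open. Where on the path does the transition state lie? How high is the barrier? And do C1-C8 and O4-C2 change together or one after the other?

We need two conventions before any number. The level is B3LYP-D3(BJ)/def2-SVP in the gas phase and the energies are given in electronic energy, unless something else is named; a barrier is counted from the complex of the two partners. The bond orders are of Wiberg's kind, in the IAO basis.

Keep your eye on the two new bonds, C1-C8 and O4-C2, at the top of the climb. 28% into the stretch of the path in which the bonds change, the electronic energy at B3LYP-D3(BJ)/def2-SVP in the gas phase stands at 14.0 kcal/mol above the complex of the two partners; C1-C8 is 2.11 Å long (bond order 0.34), O4-C2 is 2.45 Å long (0.17).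

So where on the path does the transition state lie? The transition state lies at 28% of the stretch of the path in which the bonds change. Judged by how far the bond changes have come, the transition state is early.

Which of the two new bonds has come further at that saddle point? C1-C8 is further along than O4-C2 at the transition state.

How high is the climb to it? The calculation puts it as a barrier in electronic energy above the complex of the two partners at B3LYP-D3(BJ)/def2-SVP in the gas phase that comes to 14.0 kcal/mol. Right beside it stands a barrier in electronic energy above the complex of the two partners at ωB97M-V/def2-TZVP//B3LYP-D3(BJ)/def2-SVP in the gas phase that comes to 16.8 kcal/mol.

Now take the whole stretch and ask about the sequence of the two bonds. Along the path O4-C2 lags behind C1-C8. Each bond has its own midpoint to compare. C1-C8 is half changed at 36% of the stretch of the path in which the bonds change, and O4-C2 is half changed at 65% of that stretch.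

How many stages does the path have? The path has a single stage.

Now turn to the closing part of the stretch and read the same two bonds again, with their lengths and bond orders side by side. 96% into the stretch of the path in which the bonds change, the electronic energy at B3LYP-D3(BJ)/def2-SVP in the gas phase stands at 28.0 kcal/mol below the complex of the two partners; C1-C8 is 1.52 Å long (bond order 0.99), O4-C2 is 1.55 Å long (0.86). The point at 96% of that stretch is not the path's end: its energy stands 6.7 kcal/mol above the minimum at the product end of the path. The step has a reaction energy of -34.7 kcal/mol in electronic energy between the minima at the two ends of the path at B3LYP-D3(BJ)/def2-SVP in the gas phase. With the geometries unchanged, a better level, ωB97M-V/def2-TZVP, gives this step a reaction energy of -44.0 kcal/mol.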